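`C/[CH:9]=[C:1](\[OH:3])[CH:8]=O`

Two bonds carry this step: C8-C9 forms and C1-C8 breaks. In the reactant `C/[CH:9]=[C:1](\[OH:3])[CH:8]=O` the aldehyde carbon C8 is attached to C1, the carbon that also bears the hydroxyl oxygen O3 and is doubly bonded to C9, the carbon with the methyl group. In the product `[H]/[O+:3]=[C-:1]/[CH:9](C)[CH:8]=O` the aldehyde group stands on C9. The formyl group has thus moved from one carbon to its neighbour. As drawn, C1-C9 drops to a single bond and C1-O3 rises to a double bond, which leaves C1 with two bonding partners, a formal negative charge on C1 and a formal positive charge on O3. At the saddle point C1, C8 and C9 form a three-membered ring of reacting atoms, while C1-O3 lies outside that ring.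

The saddle point and the minima on both sides of it were optimised at B3LYP-D3(BJ)/def2-SVP; every other level enters as a single point on those structures. Two questions are open. How high is the barrier of the formyl shift at the level of the geometries, and what does each of the other levels give for it? By how much does each number differ from that of the geometries' own level?

A convention for the energies comes in at this point: unless something else is named, an energy here is an electronic energy at B3LYP-D3(BJ)/def2-SVP in the gas phase, and a barrier is counted from the minimum at the reactant end of the path. For the climb from the reactant minimum to the three-membered saddle point, the barrier in electronic energy above the minimum at the reactant end of the path in the gas phase, always with the saddle point and the minima on both sides as optimised at B3LYP-D3(BJ)/def2-SVP, comes to 66.1 kcal/mol at B3LYP-D3(BJ)/def2-SVP, 66.2 kcal/mol at B3LYP/def2-SVP, 65.2 kcal/mol at M06-2X/def2-TZVP and 64.0 kcal/mol at ωB97M-V/def2-TZVP.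

The energy difference between the two minima is the second quantity of the step. The optimised structures yield a reaction energy of 55.1 kcal/mol in electronic energy between the minima at the two ends of the path at B3LYP-D3(BJ)/def2-SVP in the gas phase. The single points then lead to a reaction energy of 55.4 kcal/mol in electronic energy between the minima at the two ends of the path at B3LYP/def2-SVP//B3LYP-D3(BJ)/def2-SVP in the gas phase. Next in the series comes a reaction energy of 52.9 kcal/mol in electronic energy between the minima at the two ends of the path at M06-2X/def2-TZVP//B3LYP-D3(BJ)/def2-SVP in the gas phase. The series closes with a reaction energy of 50.3 kcal/mol in electronic energy between the minima at the two ends of the path at ωB97M-V/def2-TZVP//B3LYP-D3(BJ)/def2-SVP in the gas phase.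

The shifts of the barrier against the geometries' own level are taken in the same order. As for the dispersion term, at B3LYP-D3(BJ)/def2-SVP, in electronic energy, the D3(BJ) dispersion term moves the barrier, counted from the minimum at the reactant end of the path, by 0.1 kcal/mol, which counts as about the same. For the second of the other levels, going from B3LYP-D3(BJ)/def2-SVP to M06-2X/def2-TZVP//B3LYP-D3(BJ)/def2-SVP, in electronic energy in the gas phase, moves the barrier, counted from the minimum at the reactant end of the path, by 0.9 kcal/mol, which counts as about the same. For the third, going from B3LYP-D3(BJ)/def2-SVP to ωB97M-V/def2-TZVP//B3LYP-D3(BJ)/def2-SVP, in electronic energy in the gas phase, lowers the barrier, counted from the minimum at the reactant end of the path, by 2.1 kcal/mol.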